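`[H]/N=[CH:7]/[CH2:3][NH:2][NH:9]C`

The ring in which the bonds change at the saddle point holds four atoms, C3, C7, N9 and N2, in the step `[H]/N=[CH:7]/[CH2:3][NH:2][NH:9]C>>[NH:2]=[CH2:3].[H]/N=[CH:7]/[NH:9]C`. The class of this step gathers steps that start from one molecule, drawn from a public data set and recomputed at one level, in each of which, as here, a carbon-nitrogen bond forms, a carbon-carbon bond breaks, a nitrogen-nitrogen bond breaks and a carbon-nitrogen single bond becomes a double bond. The class takes in which changing bonds share an atom and leaves out all else in a structure; in size the members go up to 9 non-hydrogen atoms. The reactant `[H]/N=[CH:7]/[CH2:3][NH:2][NH:9]C` is an open chain that carries a hydrazine group and an imine group, joined through a methylene group. That methylene group is C3, which bears two hydrogens and is bonded to C7 on one side and to N2 on the other. C7 is the imine carbon: it bears one hydrogen and a double bond to an unlabelled nitrogen, which carries one hydrogen of its own. N2 bears one hydrogen and is single-bonded to N9, and N9 bears one hydrogen and a methyl group. In the reactant, C3 and N2 stand between C7 and N9. N9-C7 forms. C3-C7 breaks, and N2-N9 breaks. C3-N2 rises to a double bond. The products are `[CH2:3]=[NH:2]`, an imine whose new double bond joins C3 and N2, and `[H]/N=[CH:7]/[NH:9]C`, an amidine in which C7 now bears N9 beside the unlabelled nitrogen. One level throughout, B3LYP-D3(BJ)/def2-SVP, gas phase, geometries and harmonic frequencies included; in this class one molecule passes through the saddle point; each barrier is taken from the minimum at the reactant end of the path. A barrier with zero-point energy is the electronic barrier plus the change in the energy that vibrations retain at absolute zero. This step has an electronic barrier of 62.7 kcal/mol; with zero-point energy it stands at 60.4 kcal/mol: a correction of -2.3 kcal/mol. The class is counted over 55 steps: their median correction is -3.0 kcal/mol, and four in five of them fall between -3.9 kcal/mol and -1.9 kcal/mol; the step told here lies inside that range. On a further step of the class take 3.0 kcal/mol off the electronic barrier and keep a margin of 1.1 kcal/mol: that held in at least four of five counted steps. The rule's answer for this step is 59.7 kcal/mol, the calculated barrier 60.4 kcal/mol; they part by 0.7 kcal/mol: inside the margin.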